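Which bonds have to be made and which broken? Read them off the labelled reaction: `C[C@:9]1([CH:5]=O)[CH:6]=[CH:2][CH:3]=[C:4]1c1ccncc1>>C[C:9]1=[C:4](c2ccncc2)[CH:3]=[CH:2][C@@H:6]1[CH:5]=O`. As drawn, from left to right, this step is a [1,5]-sigmatropic shift of an acyl group around a cyclopentadiene ring. The bond to make is C5-C6 and the bond to break is C5-C9, and both belong to one carbon, C5, the carbon of the formyl group. What does the reactant look like around them? It holds a five-membered carbon ring: C9, C6, C2, C3 and C4. C9 is the one saturated ring carbon. It carries four groups, namely the methyl group, the formyl group through C5, and the ring neighbours C6 and C4, so it is a stereocentre as drawn. C6 bears a hydrogen and is double-bonded to C2. Then C2 and C3, each with one hydrogen, are joined by a single bond, and C3 is double-bonded to C4. C4, the other neighbour of C9, bears no hydrogen; it carries a pyridine ring, attached through the carbon across from the ring nitrogen. What happens to the ring bonds? C6-C2 drops to a single bond and C3-C4 drops to a single bond, while C9-C4 rises to a double bond and C2-C3 rises to a double bond. Does any hydrogen change its carbon? No: C6, C2 and C3 bear one each on both sides. What is new in the product? C6 is now the saturated ring carbon, a stereocentre as drawn, with its hydrogen and the formyl group, and C9, with the methyl group, shares a double bond with C4, which has the pyridine ring. Geometries from B3LYP-D3(BJ)/def2-SVP; on them electronic energies in the gas phase, barriers from the reactant at its lowest located minimum. From B3LYP/def2-SVP to B3LYP-D3(BJ)/def2-SVP this step's barrier goes from 14.0 kcal/mol to 15.2 kcal/mol: by +1.2 kcal/mol. Eight of ten of the 136 steps of its class computed alike show a move between -0.3 kcal/mol and +1.2 kcal/mol, with a median of +0.4 kcal/mol: this step lies at the upper edge of that span. Between B3LYP/def2-SVP and B3LYP-D3(BJ)/def2-SVP the class's median move is small, +0.4 kcal/mol: on a next step of this class computed alike it is the allowance that counts: 0.8 kcal/mol around the barrier at B3LYP/def2-SVP with the median added, as in eight of ten or more of these steps. This step's own sum, 14.4 kcal/mol, misses its barrier at B3LYP-D3(BJ)/def2-SVP by 0.8 kcal/mol: within the allowance; taken as it is, the barrier at B3LYP/def2-SVP misses that at B3LYP-D3(BJ)/def2-SVP by 1.2 kcal/mol; this step is one of the 136 steps counted.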